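One ring carbon of a cyclopentadiene carries both substituents in the reaction as drawn: `C[C@:4]1([C:1](=O)c2ccccc2F)[CH:5]=[CH:7][CH:6]=[CH:3]1>>C[C:4]1=[CH:3][CH:6]=[CH:7][C@@H:5]1[C:1](=O)c1ccccc1F`. The step drawn here, read from left to right, is a [1,5]-sigmatropic shift of an acyl group around a cyclopentadiene ring. In the reactant, C4 is the saturated ring carbon: it bears a methyl group and an acyl group, and its two remaining bonds lead to the ring atoms C3 and C5. The acyl group is attached through its carbonyl carbon C1, which also bears the carbonyl oxygen and a phenyl ring with a fluorine on the position next to the point of attachment. The other four ring atoms, C5, C7, C6 and C3, each bear one hydrogen and make up a diene, with the double bonds C5-C7 and C6-C3 joined through the single bond C7-C6. As drawn, C3 and C5 are equivalent neighbours of C4; the labels mark C5 as the atom that receives the acyl group. C1-C4 breaks and C1-C5 forms, so the acyl group passes from C4 to the adjacent ring carbon C5. C5-C7 drops to a single bond and C6-C3 drops to a single bond; C4-C3 rises to a double bond and C7-C6 rises to a double bond. The methyl group stays on C4, and the carbonyl group and the fluorinated phenyl ring appear unchanged on both sides. The product `C[C:4]1=[CH:3][CH:6]=[CH:7][C@@H:5]1[C:1](=O)c1ccccc1F` is again a cyclopentadiene: C4 now belongs to a double bond and bears the methyl group, and C5 is the saturated ring carbon, bearing one hydrogen and the acyl group. Counted from the reactant at its lowest located minimum: electronic energies, gas phase, geometries from B3LYP-D3(BJ)/def2-SVP throughout. Between B3LYP-D3(BJ)/def2-SVP and ωB97M-V/def2-TZVP this step's barrier moves by +2.3 kcal/mol: from 17.9 kcal/mol to 20.2 kcal/mol. Of its class 60 steps are computed alike: for them that move has a median of +2.2 kcal/mol, and eight of ten lie between 0.0 kcal/mol and +3.2 kcal/mol: this step lies inside that span. A next step of this class computed alike: its barrier at B3LYP-D3(BJ)/def2-SVP plus the class's median, give or take 2.2 kcal/mol, is what to expect at ωB97M-V/def2-TZVP: it held in eight of ten or more of these steps. For this step too the sum came within the allowance: 20.1 kcal/mol, 0.1 kcal/mol from its barrier at ωB97M-V/def2-TZVP.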